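`F/[CH:2]=[CH:5]/[CH:4]=[CH2:3].N#C[C:7]#[C:6]C#N`

What is the barrier of the step below, and how does its number vary with the kind of energy and the starting point of the count?

C2 of `F/[CH:2]=[CH:5]/[CH:4]=[CH2:3]` carries a fluorine atom, and C3 at the other end of the chain is a bare methylene end. Each of C6 and C7 in `N#C[C:7]#[C:6]C#N` carries a cyano group. The step as drawn is `F/[CH:2]=[CH:5]/[CH:4]=[CH2:3].N#C[C:7]#[C:6]C#N>>N#C[C:7]1=[C:6](C#N)[C@@H:2](F)[CH:5]=[CH:4][CH2:3]1`. As drawn, from left to right, this step is a Diels-Alder reaction with an alkyne as the dienophile.

Two bonds form, C3-C7 and C2-C6, and the product holds a ring of six atoms. C3-C4 drops to a single bond, C5-C2 drops to a single bond, C6-C7 drops to a double bond, and C4-C5 rises to a double bond. How high is the saddle point between these two ends? Which number belongs to which kind of energy, and to which zero?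

Unless something else is named, an energy here is an electronic energy at ωB97M-V/def2-TZVP on geometries from B3LYP-D3(BJ)/def2-SVP in the gas phase and a barrier is counted from the separated molecules. On that convention the step has a 16.2 kcal/mol barrier at ωB97M-V/def2-TZVP//B3LYP-D3(BJ)/def2-SVP in the gas phase, in electronic energy, above the separated molecules. With zero-point energy included, the step shows a 17.3 kcal/mol barrier at ωB97M-V/def2-TZVP//B3LYP-D3(BJ)/def2-SVP in the gas phase, in electronic energy with zero-point energy, above the separated molecules. The next kind of energy brings a 16.6 kcal/mol barrier at ωB97M-V/def2-TZVP//B3LYP-D3(BJ)/def2-SVP in the gas phase, in enthalpy, above the separated molecules. Free energy then brings a 28.3 kcal/mol barrier at ωB97M-V/def2-TZVP//B3LYP-D3(BJ)/def2-SVP in the gas phase, in free energy (harmonic, 1 atm), above the separated molecules.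

The treatment of low modes after Grimme gives each vibration an entropy between that of a harmonic oscillator and that of a free rotor, the softer the vibration the closer to the rotor, and it leaves zero-point energy and enthalpy harmonic. With this treatment the step has a 28.7 kcal/mol barrier at ωB97M-V/def2-TZVP//B3LYP-D3(BJ)/def2-SVP in the gas phase, in free energy (low modes after Grimme, 1 atm), above the separated molecules. A change of standard state gives a 26.4 kcal/mol barrier at ωB97M-V/def2-TZVP//B3LYP-D3(BJ)/def2-SVP in the gas phase, in free energy (harmonic, 1 M), above the separated molecules. The same change under the low-mode treatment gives a 26.8 kcal/mol barrier at ωB97M-V/def2-TZVP//B3LYP-D3(BJ)/def2-SVP in the gas phase, in free energy (low modes after Grimme, 1 M), above the separated molecules.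

From where is the barrier counted? The two partners also form a complex, and the count can start there. From this zero the step has a 16.8 kcal/mol barrier at ωB97M-V/def2-TZVP//B3LYP-D3(BJ)/def2-SVP in the gas phase, in electronic energy, above the complex of the two partners. In free energy the same zero gives a 20.6 kcal/mol barrier at ωB97M-V/def2-TZVP//B3LYP-D3(BJ)/def2-SVP in the gas phase, in free energy (harmonic, 1 atm), above the complex of the two partners. With the low-mode treatment it gives a 19.3 kcal/mol barrier at ωB97M-V/def2-TZVP//B3LYP-D3(BJ)/def2-SVP in the gas phase, in free energy (low modes after Grimme, 1 atm), above the complex of the two partners. Counted from the complex of the two partners the barrier in electronic energy at B3LYP-D3(BJ)/def2-SVP in the gas phase is 1.8 kcal/mol higher than counted from the separated molecules. The depth of the complex is no sharp number here: in a double-zeta basis close partners borrow each other's basis functions, and that lowers both the complex and the transition state by a few kcal/mol against the separated molecules.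

Where does the step lead? The calculation finds a -68.1 kcal/mol reaction energy at ωB97M-V/def2-TZVP//B3LYP-D3(BJ)/def2-SVP in the gas phase, in electronic energy, between the minima at the two ends of the path. It also finds a -62.0 kcal/mol reaction energy at B3LYP-D3(BJ)/def2-SVP in the gas phase, in electronic energy, between the minima at the two ends of the path.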